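`CS(=O)(=O)[N:1]=[N+:3]=[N-:8].N#C[C:9](C#N)=[CH2:6]`

The ring in which the bonds change has five atoms at the transition state, N1, N3, N8, C9 and C6, and the step is drawn as `CS(=O)(=O)[N:1]=[N+:3]=[N-:8].N#C[C:9](C#N)=[CH2:6]>>CS(=O)(=O)[N:1]1[N:3]=[N:8][C:9](C#N)(C#N)[CH2:6]1`. The step drawn here, read from left to right, is a 1,3-dipolar cycloaddition of an azide to an alkene. In the azide, N1 carries the methanesulfonyl group and N8 is the terminal nitrogen. In the alkene, C9 carries two cyano groups and C6 is the methylene end. Two bonds form, N1-C6 and N8-C9. C6-C9 drops to a single bond, and N1-N3 drops to a single bond. The drawn product is a five-membered ring.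

How high is the climb to this one saddle point? What does a quoted barrier count, and how far apart do the values stand when the kind of energy changes? For everything below, energies are given in electronic energy at ωB97M-V/def2-TZVP//B3LYP-D3(BJ)/def2-SVP in the gas phase and a barrier is counted from the separated molecules, unless something else is named. The calculation gives an 18.9 kcal/mol barrier at ωB97M-V/def2-TZVP//B3LYP-D3(BJ)/def2-SVP in the gas phase, in electronic energy, above the separated molecules.

The next term is the zero-point energy, and the same saddle point then has a 19.7 kcal/mol barrier at ωB97M-V/def2-TZVP//B3LYP-D3(BJ)/def2-SVP in the gas phase, in electronic energy with zero-point energy, above the separated molecules. As a shift, going from electronic energy to electronic energy with zero-point energy at B3LYP-D3(BJ)/def2-SVP in the gas phase moves the barrier, counted from the separated molecules, by 0.8 kcal/mol: the two values count as about the same.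

The enthalpy of activation is the difference in enthalpy between the saddle point and the separated molecules at a given temperature. For this step the enthalpy value is a 19.3 kcal/mol barrier at ωB97M-V/def2-TZVP//B3LYP-D3(BJ)/def2-SVP in the gas phase, in enthalpy, above the separated molecules. Seen as a shift from the bare electronic value, going from electronic energy to enthalpy at B3LYP-D3(BJ)/def2-SVP in the gas phase moves the barrier, counted from the separated molecules, by 0.4 kcal/mol: the two values count as about the same.

Free energy comes next, and its harmonic treatment yields a 32.0 kcal/mol barrier at ωB97M-V/def2-TZVP//B3LYP-D3(BJ)/def2-SVP in the gas phase, in free energy (harmonic, 1 atm), above the separated molecules. The corresponding shift reads plainly: going from electronic energy to free energy (harmonic, 1 atm) at B3LYP-D3(BJ)/def2-SVP in the gas phase raises the barrier, counted from the separated molecules, by 13.1 kcal/mol. With the low modes treated separately, the saddle point has a 32.8 kcal/mol barrier at ωB97M-V/def2-TZVP//B3LYP-D3(BJ)/def2-SVP in the gas phase, in free energy (low modes after Grimme, 1 atm), above the separated molecules.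

The standard state is the last choice here. The harmonic treatment with the new standard state comes to a 30.1 kcal/mol barrier at ωB97M-V/def2-TZVP//B3LYP-D3(BJ)/def2-SVP in the gas phase, in free energy (harmonic, 1 M), above the separated molecules. The low-mode treatment with that standard state comes to a 30.9 kcal/mol barrier at ωB97M-V/def2-TZVP//B3LYP-D3(BJ)/def2-SVP in the gas phase, in free energy (low modes after Grimme, 1 M), above the separated molecules.

The step ends with a reaction energy of -11.1 kcal/mol at ωB97M-V/def2-TZVP//B3LYP-D3(BJ)/def2-SVP in the gas phase, in electronic energy, between the minima at the two ends of the path. It also has a reaction energy of -5.0 kcal/mol at B3LYP-D3(BJ)/def2-SVP in the gas phase, in electronic energy, between the minima at the two ends of the path.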